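All four paths start from the same pair: the diene `CC(=O)O[C:4]([CH:8]=[CH2:3])=[CH2:9]` and the aldehyde `c1coc(C[CH:7]=[O:6])c1`. Labels to keep straight: C3 and C9 are the two diene termini, C4 carries the ester oxygen, C8 sits between C3 and C4, and C7 and O6 are the aldehyde carbon and oxygen, with C7 also carrying the methylene arm to the furan ring. Each path ties the pair together at both ends, and the reacting atoms form a ring of six atoms at the transition state. In every product, C4-C8 rises to a double bond; C3-C8, C4-C9 and C7-O6 each drop to a single bond.

The fork lies in which diene terminus meets which end of the aldehyde, and then in the name endo or exo. The endo para path is drawn as `CC(=O)O[C:4]([CH:8]=[CH2:3])=[CH2:9].c1coc(C[CH:7]=[O:6])c1>>CC(=O)O[C:4]1=[CH:8][CH2:3][C@@H:7](Cc2ccco2)[O:6][CH2:9]1`: C3-C7 forms, C9-O6 forms, and the product is `CC(=O)O[C:4]1=[CH:8][CH2:3][C@@H:7](Cc2ccco2)[O:6][CH2:9]1`. The exo meta path pairs the atoms the other way: C9-C7 forms, C3-O6 forms, and the product is `CC(=O)O[C:4]1=[CH:8][CH2:3][O:6][C@H:7](Cc2ccco2)[CH2:9]1`. The exo para path makes the same two bonds as endo para and ends at the same drawn product; the name exo is what separates them. The endo meta path makes the same two bonds as exo meta and ends at `CC(=O)O[C:4]1=[CH:8][CH2:3][O:6][C@@H:7](Cc2ccco2)[CH2:9]1`, with C7 drawn in the opposite configuration. The two drawn meta products are mirror images, but the hand drawn is arbitrary: each path gives both enantiomers.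

By bond order is meant the Wiberg bond order in the IAO basis, at B3LYP-D3(BJ)/def2-SVP. Open questions: how far have the forming bonds come at each transition state, how high is each barrier, and which pairing and which shape go with which barrier?

Start with endo para, where C3-C7 has covered 49% of the way to its product bond order at the transition state of the endo para path, and C9-O6 has covered 34% of the way to its product bond order. The two forming bonds have made 42% of their change in bond order on average, with a synchronicity of 0.82 at the transition state of the endo para path beside it.

Then exo meta, where C9-C7 has covered 47% of the way to its product bond order at the transition state of the exo meta path, and C3-O6 has covered 36% of the way to its product bond order. The two forming bonds have made 42% of their change in bond order on average, with a synchronicity of 0.87 at the transition state of the exo meta path beside it.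

Then exo para, where C3-C7 has covered 47% of the way to its product bond order at the transition state of the exo para path, and C9-O6 has covered 36% of the way to its product bond order. The two forming bonds have made 41% of their change in bond order on average, with a synchronicity of 0.88 at the transition state of the exo para path beside it.

Then endo meta, where C9-C7 has covered 50% of the way to its product bond order at the transition state of the endo meta path, and C3-O6 has covered 34% of the way to its product bond order. The two forming bonds have made 42% of their change in bond order on average, with a synchronicity of 0.81 at the transition state of the endo meta path beside it.

Now the climb to each saddle point. For the energies, the level is ωB97M-V/def2-TZVP//B3LYP-D3(BJ)/def2-SVP in the gas phase, the energies are given in electronic energy and a barrier is counted from the separated molecules, unless something else is named. Across the four paths, in rising order of the barrier in electronic energy above the separated molecules at ωB97M-V/def2-TZVP//B3LYP-D3(BJ)/def2-SVP in the gas phase: the endo meta path, 19.0 kcal/mol; the exo meta path, 22.4 kcal/mol; the endo para path, 24.1 kcal/mol, and the exo para path, 24.9 kcal/mol, about the same. In the calculation, the endo meta path is favoured over the exo meta path, of the paths computed: the barrier in electronic energy above the separated molecules at ωB97M-V/def2-TZVP//B3LYP-D3(BJ)/def2-SVP in the gas phase of the endo meta path lies 3.4 kcal/mol below that of the exo meta path. Against the two para paths, the barrier in electronic energy above the separated molecules at ωB97M-V/def2-TZVP//B3LYP-D3(BJ)/def2-SVP in the gas phase of the endo meta path lies 5.1 kcal/mol below that of the endo para path, and the barrier in electronic energy above the separated molecules at ωB97M-V/def2-TZVP//B3LYP-D3(BJ)/def2-SVP in the gas phase of the endo meta path lies 5.9 kcal/mol below that of the exo para path.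

Where does each transition state sit along its path? Here the transition state is central in all four paths. Which of the two new bonds has come further on the endo meta path? The optimised structure has the answer: at the transition state of the endo meta path, C9-C7 is further along than C3-O6.

What remains is the energy of the products. Across the paths, in rising order of the reaction energy in electronic energy between the separate, relaxed molecules of the two sides at ωB97M-V/def2-TZVP//B3LYP-D3(BJ)/def2-SVP in the gas phase: the exo meta path, -31.3 kcal/mol, and the endo para path, -30.3 kcal/mol, and the exo para path, -30.3 kcal/mol, about the same; the endo meta path, -28.7 kcal/mol. The gap between the two meta products can only come from the conformers computed.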